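`C1CC1/[CH:5]=[CH:9]\[CH2:6][O:4][CH:1]=[CH2:8]`

The bond to be made is C8-C5, and the bond to be broken is O4-C6. In the same step, C1-O4 rises to a double bond, C6-C9 rises to a double bond, C8-C1 drops to a single bond and C9-C5 drops to a single bond. The reactant is `C=COC/C=C\C1CC1`, with the labels `C1CC1/[CH:5]=[CH:9]\[CH2:6][O:4][CH:1]=[CH2:8]`, and the product is `C=C[C@H](CC=O)C1CC1`, with the labels `C1CC1[C@@H:5]([CH2:8][CH:1]=[O:4])[CH:9]=[CH2:6]`. The reactant is an ether. On one side, its oxygen O4 is bonded to C1, which carries one hydrogen and is doubly bonded to the methylene end C8, and these two carbons make up a vinyl group. On the other side, O4 is bonded to the methylene carbon C6, which is attached to C9. C9 and C5 are the carbons of a second double bond, and each carries one hydrogen. The cyclopropyl group is a ring of three carbons. Read along the chain, the atoms run C8, C1, O4, C6, C9, C5, with the cyclopropyl group on the terminal atom C5 and hydrogens on all the other carbons. The double bond is drawn with C6 and the cyclopropyl group on the same side. At the transition state, these reacting atoms form a chair-shaped ring of six atoms. In the product, O4 is the carbonyl oxygen of an aldehyde, and C1 is the aldehyde carbon, still carrying its one hydrogen. C8 is now a methylene group between C1 and C5. C5 carries four different groups: one hydrogen, the cyclopropyl group, which stays attached to it, the chain through C8, and C9. It is a stereocentre, drawn as one configuration. C9 and C6 now make up a vinyl group on C5, with C6 as its methylene end. The ether oxygen of the reactant has become a carbonyl oxygen, and the product has a carbon skeleton with the aldehyde at one end and the vinyl group at the other. For this reaction's class there is a card, counted over 51 reactions that we computed ourselves; as drawn, each is a Claisen-type [3,3]-sigmatropic rearrangement of an allyl vinyl or allyl aryl ether, sulfide or amine, and each has a path that joins its two ends; all of them are computed here along the path that passes through a chair-shaped saddle point, start from a 6-substituted allyl vinyl ether, and vary in the (Z) group on the end carbon of the allyl part. A barrier counts from the minimum at the reactant end of the path; all energies are electronic, at ωB97M-V/def2-TZVP//B3LYP-D3(BJ)/def2-SVP in the gas phase. On the card the middle eight tenths of the barriers run from 31.1 kcal/mol to 34.0 kcal/mol, around a median of 32.1 kcal/mol. The card's test on itself: each member is left out in turn and given the median of the others; the mean absolute error is 1.0 kcal/mol, and 96% of the estimates lie within two kcal/mol. Made without this reaction, the estimate is 32.2 kcal/mol. Calculated, the barrier is 32.1 kcal/mol. Among the card's barriers this one lies inside the span that holds eight of ten. The estimate came out 0.1 kcal/mol too high, a miss smaller than the card's mean error of 1.0 kcal/mol. At the saddle point, C8-C5: between 2.35 Å and 2.44 Å in eight of ten of the card's reactions, 2.40 Å by the card's estimate, 2.41 Å in the calculation; O4-C6: between 1.90 Å and 2.01 Å in eight of ten of the card's reactions, 1.96 Å by the card's estimate, 1.97 Å in the calculation. The saddle point is central, judged by how far the bond changes have come.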